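`CC(=O)c1ccc([C:2](=[O:4])[CH:3]=[C:1]=[O:7])cc1.[CH2:8]=[O:6]>>CC(=O)c1ccc([C:2]2=[CH:3][C:1](=[O:7])[O:6][CH2:8][O:4]2)cc1`

`CC(=O)c1ccc([C:2](=[O:4])[CH:3]=[C:1]=[O:7])cc1.C[CH:8]=[O:6]>>CC(=O)c1ccc([C:2]2=[CH:3][C:1](=[O:7])[O:6][C@@H:8](C)[O:4]2)cc1`

The pair shown is made of two reactions of a single class: from left to right as drawn, a [4+2] cycloaddition of an alpha-oxoketene with a carbonyl compound to a 1,3-dioxin-4-one each time.

One group separates the two reactions: on C8, the hydrogen member has a hydrogen where the methyl member has a methyl group. The left-hand side of each reaction holds two molecules. One of them, the same in both members, is the alpha-oxoketene: a benzene ring bears an acetyl group and, para to it, the carbon C2. C2 is double-bonded to O4 and singly bonded to C3; C3 is double-bonded to C1, and C1 is double-bonded to O7. The other molecule is the carbonyl compound, with C8 double-bonded to O6. Its C8 bears two hydrogens in the hydrogen member, and one hydrogen and the methyl group in the methyl member. The right-hand side of each reaction holds one molecule. It has two bonds that the left-hand side has not: O4-C8 and C1-O6. These close a six-membered ring of C2, C3, C1, O6, C8 and O4. No pair of atoms bonded on the left-hand side stands unbonded on the right-hand side. O4-C2 drops to a single bond, C3-C1 drops to a single bond, C8-O6 drops to a single bond, and C2-C3 rises to a double bond. The changed group sits directly on C8, an atom whose bonds change, on both sides: on the left-hand side at the carbonyl carbon, on the right-hand side at the ring carbon between O4 and O6.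

For both members the reaction energy is taken between the separate, relaxed molecules of the two sides, right-hand side less left-hand side; only the kind of energy changes; level and medium stay B3LYP-D3(BJ)/def2-SVP and the gas phase; the structures of reactants and products were optimised once, at B3LYP-D3(BJ)/def2-SVP, and their harmonic frequencies come from that level too; lower means further towards the negative; at 1.0 kcal/mol or less apart, two reaction energies are too close to call; each free energy is that of ideal gases at 1 atm and 298.15 K; both reactions join two molecules into one; the entropy lost with the free motion of two molecules enters only the free energy, with a plus sign.

In electronic energy, -36.7 kcal/mol is computed as the reaction energy of the hydrogen member, -34.5 kcal/mol as that of the methyl member: the hydrogen member is lower in reaction energy by 2.2 kcal/mol.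

Taken in free energy, the reaction energy is -17.3 kcal/mol in the hydrogen member's case and -14.7 kcal/mol in the methyl member's; the hydrogen member's reaction energy is the lower of the two, by 2.6 kcal/mol.

Subtracting the hydrogen member's reaction energy from the methyl member's gives the energy of a formal exchange: the methyl member's reaction forwards, the hydrogen member's backwards.

The shifts from electronic energy to free energy are +19.4 kcal/mol (the hydrogen member) and +19.8 kcal/mol (the methyl member); the difference between the two changes by 0.4 kcal/mol, from +2.2 kcal/mol to +2.6 kcal/mol.

From 468 reactions of this class 824 pairs were formed and counted: signs aside, the median is 19.7 kcal/mol for a reaction energy's shift and 0.4 kcal/mol for a difference's change, and 0.8 kcal/mol bounds the change in eight pairs out of ten; 551 pairs can be ranked in electronic energy, and in free energy the ranking is unchanged in 498, reversed in 3 and lost, as too close, in 50; this pair was itself counted.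

Looking ahead to the next pair of this class, the difference in electronic energy is kept as the estimate in free energy, with 0.8 kcal/mol either way covering eight cases out of ten; the lower member stays the lower in 498 of 551 pairs that can be ranked; one reaction energy alone shifts by 19.7 kcal/mol in the median, at least double the 0.4 kcal/mol of a difference; the counts compare one setting with the other and give no verdict on the harmonic treatment.

This pair's own difference changes by 0.4 kcal/mol between the two settings, within the rule's 0.8 kcal/mol; and the hydrogen member keeps the lower reaction energy from electronic energy to free energy.

How often such an estimate holds was counted on some computed cases of the class; for further cases it may hold less often.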